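`Cc1cccc([C:3]#[N+:9][S-:1])c1.[CH2:8]=[CH2:7]>>Cc1cccc([C:3]2=[N:9][S:1][CH2:7][CH2:8]2)c1`

`O=C(c1cccc([C:3]#[N+:9][S-:1])c1)C(F)(F)F.[CH2:8]=[CH2:7]>>O=C(c1cccc([C:3]2=[N:9][S:1][CH2:7][CH2:8]2)c1)C(F)(F)F`

One class holds both reactions shown: taken from left to right as drawn, either one is a 1,3-dipolar cycloaddition of a nitrile sulfide to an alkene.

In the methyl member and the trifluoroacetyl member alike, ethene, with its double bond C8-C7, stands on the left-hand side. Beside it stands a benzene ring that bears C3; C3 is triple-bonded to N9, and N9 is bonded to S1, with a formal positive charge on N9 and a formal negative charge on S1. The right-hand side of each reaction holds one molecule in place of these two, and that molecule has a new ring of five atoms, running C3, C8, C7, S1, N9 and back to C3. Two bonds form: C3-C8 and S1-C7. C8-C7 drops to a single bond, and C3-N9, triple on the left-hand side, is double on the right-hand side. The formal charges on N9 and S1 are gone. The one group changed from member to member is a substituent on the benzene ring: a methyl group in the methyl member and a trifluoroacetyl group in the trifluoroacetyl member, bonded to the ring through its carbonyl carbon. That group is away from the atoms whose bonds change: it stands on the ring carbon meta to the one bearing C3, with three ring carbons between it and C3, on both sides of each reaction.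

For both members the reaction energy is taken between the separate, relaxed molecules of the two sides, right-hand side less left-hand side; the reaction energies compared are electronic ones, for the gas phase; two reaction energies within 1.0 kcal/mol of each other are too close to call; otherwise the more negative one is named as the lower; reactants and products keep the structures optimised at B3LYP-D3(BJ)/def2-SVP, at whichever level their energy is computed.

The methyl member has a reaction energy of -47.4 kcal/mol at M06-2X/def2-TZVP, the trifluoroacetyl member one of -50.5 kcal/mol; the two differ by 3.1 kcal/mol, with the trifluoroacetyl member the lower.

Taken at ωB97M-V/def2-TZVP, the reaction energy is -52.6 kcal/mol in the methyl member's case and -55.8 kcal/mol in the trifluoroacetyl member's: the trifluoroacetyl member is lower in reaction energy by 3.2 kcal/mol.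

The difference, the trifluoroacetyl member's reaction energy less the methyl member's, is what a formal exchange would cost or give: the trifluoroacetyl member's reaction forwards together with the methyl member's backwards.

From M06-2X/def2-TZVP to ωB97M-V/def2-TZVP, -5.2 kcal/mol is the shift of the methyl member's reaction energy and -5.3 kcal/mol that of the trifluoroacetyl member's; that takes the difference from -3.1 kcal/mol to -3.2 kcal/mol: a change of 0.1 kcal/mol.

In this class, where 1,131 pairs of 621 reactions are counted, the median shift of a reaction energy is 6.0 kcal/mol in size, the median change of a difference 0.4 kcal/mol; eight in ten differences change by 0.8 kcal/mol or less; a lower member is named at M06-2X/def2-TZVP in 890 pairs; at ωB97M-V/def2-TZVP that member stays lower in 823, gives way in none, and the call is too close in 67; that count includes this pair.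

In the case of one more pair from this class, take the difference at ωB97M-V/def2-TZVP to be its value at M06-2X/def2-TZVP: within 0.8 kcal/mol of that value eight times out of ten; in 823 of the 890 ranked pairs the lower member stays the same; single reaction energies are shifted at least twice as much, 6.0 kcal/mol against 0.4 kcal/mol in the median; what is measured is the change of level, not the error of either level.

This pair: a change of 0.1 kcal/mol in the difference, within the 0.8 kcal/mol that covers eight pairs in ten; at M06-2X/def2-TZVP as at ωB97M-V/def2-TZVP, the lower reaction energy belongs to the trifluoroacetyl member.

How often such an estimate holds was counted on some computed cases of the class; for further cases it may hold less often.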